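How high is the barrier of the step `CO[C@@H:3]1[C:4](=O)[CH:9]=[C:5]1O[Si](C)(C)C>>CO/[CH:3]=[C:5](/O[Si](C)(C)C)[CH:9]=[C:4]=O`, how long is C4-C3 at its transition state, and where on the path does that transition state stand?

The forecaster pictured a four-membered ring that would open under heat. As drawn, from left to right, this step is an electrocyclic ring opening of a cyclobutenone to a vinylketene. The ring holds C3, C4, C5 and C9. C4 carries the carbonyl oxygen, C3 the methoxy group and C5 the trimethylsilyloxy group. C4-C3 breaks, C4-C9 rises to a double bond, C5-C3 rises to a double bond and C9-C5 drops to a single bond. The product keeps the methoxy group on C3 and the silyloxy group on C5, and C4 ends as the ketene carbon.

The forecaster reasoned that a lone pair of the methoxy oxygen could feed into the developing orbital as C4-C3 stretched. That oxygen was expected to rotate outward and to bring the barrier down relative to an unsubstituted ring, but the forecaster mistook the direction: the drawn product has the methoxy group cis to C9, which requires inward rotation. The forecaster judged the silyloxy group a donor that would conjugate in the product with the new double bond and, probably mistakenly, with the ketene, with which it is only cross-conjugated. On that view, the conjugation should stabilize the product and pull the transition state down somewhat. The barrier should therefore lie clearly below that of a simple cyclobutene opening. The forecaster expected a partial stretch of C4-C3 at the transition state, with the ring partly twisted and the conjugated ketene still unformed. The forecaster concluded that a strongly exothermic step with such a partial stretch would have a central transition state.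

For the energies, energies are given in electronic energy at ωB97M-V/def2-TZVP//B3LYP-D3(BJ)/def2-SVP in the gas phase, unless something else is named, and a barrier is counted from the reactant at its lowest located minimum. The balance of the step is a reaction energy in electronic energy between the separate, relaxed molecules of the two sides at ωB97M-V/def2-TZVP//B3LYP-D3(BJ)/def2-SVP in the gas phase that comes to 5.5 kcal/mol. At this level the step is uphill, so the guess that it would be strongly exothermic does not hold. The climb to the transition state comes out as a barrier of 38.7 kcal/mol in electronic energy above the reactant at its lowest located minimum at ωB97M-V/def2-TZVP//B3LYP-D3(BJ)/def2-SVP in the gas phase. The blind forecast of 23.0 kcal/mol for the barrier in electronic energy above the reactant at its lowest located minimum at ωB97M-V/def2-TZVP//B3LYP-D3(BJ)/def2-SVP in the gas phase was 15.7 kcal/mol too low. The path runs in one stage.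

Next comes the geometry of the breaking bond. The optimised structures have a C4-C3 distance of 1.58 Å at the reactant end of the path and a C4-C3 distance of 2.15 Å at the transition state. On this distance, the forecast of 2.10 Å for C4-C3 was 0.05 Å too short, which counts as a hit.

By bond order is meant the Wiberg bond order in the IAO basis, by charge the IAO charge, at B3LYP-D3(BJ)/def2-SVP. The carbonyl carbon has C4 with a charge of 0.34 e at the reactant end of the path, then C4 with a charge of 0.36 e at the transition state. Its partner in the breaking bond has C3 with a charge of 0.03 e at the reactant end of the path, then C3 with a charge of -0.04 e at the transition state. At the saddle point the ring shows C4-C3 with a bond order of 0.38 and C4-C9 with a bond order of 1.38. Beside them stand C5-C3 with a bond order of 1.23 and C9-C5 with a bond order of 1.27. C4-C3 stands at 60% of its change in bond order. As to where the saddle point stands on the path, the blind forecast that the transition state would be central holds: the transition state is central.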